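`[F:1][C:3][F:7].CC(C)(c1ccc(Br)cc1)[C:9]#[CH:2]`

Two bonds have to be made, C3-C2 and C3-C9, and the drawing has none to break: `[F:1][C:3][F:7].CC(C)(c1ccc(Br)cc1)[C:9]#[CH:2]>>CC(C)(c1ccc(Br)cc1)[C:9]1=[CH:2][C@:3]1([F:1])[F:7]`. As drawn, from left to right, this step is an addition of a singlet carbene to an alkyne (a cyclopropene forms). The carbene `[F:1][C:3][F:7]` is one carbon, C3, with two fluorine atoms on it, F1 and F7, and no other neighbour. As drawn, C3 has two bonds, and it has four in the product. The alkyne `[CH:2]#[C:9]C(C)(C)c1ccc(Br)cc1` has its triple bond between C2 and C9. C2 is the open end of the alkyne and carries one hydrogen. C9 is the inner end and carries a carbon with two methyl groups and a benzene ring on it, and that benzene ring has a bromine in the position para to the point of attachment. Neither starting molecule carries a formal charge as drawn. The product `CC(C)([C:9]1=[CH:2][C:3]1([F:1])[F:7])c1ccc(Br)cc1` holds a ring of three carbons, C2, C3 and C9. Both new bonds end on C3, one from each carbon of the alkyne, and C3 is the ring atom with the two fluorines on it. C2-C9, a triple bond in the alkyne, is a double bond in the product. The product is neutral as well, and every atom of the two starting molecules is found in it. Every barrier here is an electronic energy at B3LYP-D3(BJ)/def2-SVP; the zero of every barrier is the separated molecules; every structure stays as optimised in the gas phase; a solvent model changes the energy alone. For this step a barrier of 4.2 kcal/mol in the gas phase stands beside one of 5.2 kcal/mol in a conductor-like polarizable continuum model of acetonitrile: a change of +1.0 kcal/mol. Among the steps counted for the class, 101 in all, this change of medium moves the barrier by +1.3 kcal/mol in the median; +0.9 kcal/mol to +1.7 kcal/mol covers eight of ten steps; this step is one of the counted; it lies within that span. As for a further step of this class, add 1.3 kcal/mol to the value in the gas phase, and the result estimates that step's barrier in the conductor-like model of acetonitrile; that estimate has a margin of 0.4 kcal/mol, the farthest that the span runs from its median; the margin is as wide as the shift scatters in the class and says nothing of a model's accuracy. On the present step 4.2 kcal/mol plus 1.3 kcal/mol comes out at 5.5 kcal/mol; computed in the conductor-like model of acetonitrile, the barrier is 5.2 kcal/mol; the two lie 0.3 kcal/mol apart, inside the margin; with nothing added the gap would be 1.0 kcal/mol. B3LYP-D3(BJ)/def2-SVP puts this step's gas-phase barrier too low: on the same geometries ωB97M-V/def2-TZVP gives 11.2 kcal/mol.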